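Let us put the fluoro member on the board as drawn: `C[Si](C)(C)O[C:5](=[CH2:3])[O:6][CH2:2]/[CH:9]=[CH:7]/F>>C[Si](C)(C)O[C:5]([CH2:3][C@H:7](F)[CH:9]=[CH2:2])=[O:6]`. C5 carries the trimethylsilyloxy group and O6, and it is double-bonded to the methylene end C3. O6 is joined to C2, C2 to C9, and C9 is double-bonded to C7, which bears the fluorine. The bromo member, `[CH2:3]=[C:5]([O:6][CH2:2]/[CH:9]=[CH:7]/Br)O[Si](C)(C)C`, has bromine on C7 and is the same molecule in every other respect. Reading across the arrow, we see that C3-C7 forms and O6-C2 breaks. C5-O6 rises to a double bond, and so does C2-C9, while C3-C5 and C9-C7 each drop to a single bond. At the transition state, C3, C5, O6, C2, C9 and C7 form a ring of six atoms, a boat. So the one change we have made sits directly on an atom that gains a bond: the halogen stands on C7, one end of the new bond C3-C7.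

What should that do? The forecaster pictured C3 as the nucleophilic end attacking C7. It reasoned that fluorine would pull strongly on C7 and make that carbon the site a nucleophile prefers. It also argued that fluorine would favour the change of C7 from trigonal to tetrahedral. Bromine should pull more weakly and should favour that change less. The forecaster thought that its greater size would add repulsion against the framework in the boat. The forecaster concluded that the fluoro member would have the lower barrier, and it guessed a figure for the gap.

Here the level is ωB97M-V/def2-TZVP//B3LYP-D3(BJ)/def2-SVP in the gas phase, energies are told in electronic energy and a barrier is measured from the reactant at its lowest located minimum, save where something else is named. The blind forecast that the fluoro member would have the lower barrier holds: the barrier in electronic energy above the reactant at its lowest located minimum at ωB97M-V/def2-TZVP//B3LYP-D3(BJ)/def2-SVP in the gas phase for the bromo member, 28.6 kcal/mol, is higher than that for the fluoro member, 26.8 kcal/mol. Concerning the size of that gap, the blind forecast of 2.0 kcal/mol for the gap by which the fluoro member would lie below the other, both barriers taken in electronic energy above the reactant at its lowest located minimum at ωB97M-V/def2-TZVP//B3LYP-D3(BJ)/def2-SVP in the gas phase, came out 0.2 kcal/mol too large, which counts as a hit. Stated from one member to the other, the barrier in electronic energy above the reactant at its lowest located minimum at ωB97M-V/def2-TZVP//B3LYP-D3(BJ)/def2-SVP in the gas phase of the bromo member lies 1.8 kcal/mol above that of the fluoro member.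

Now we turn to the two transition states. Charges are IAO charges and bond orders are Wiberg bond orders in the IAO basis, at B3LYP-D3(BJ)/def2-SVP. The transition state is early in both members. We begin at the halogen's carbon, reading C3-C7 against O6-C2 in each member. O6-C2 is further along than C3-C7 at the transition state of the fluoro member, and at the transition state of the bromo member, O6-C2 is further along than C3-C7. Looking at the atom that carries the change, we find that the charge on C7 at the transition state of the fluoro member, 0.22 e, is more positive than that at the transition state of the bromo member, -0.15 e. At the other end of the forming bond, the fluoro member shows a charge of -0.39 e on C3 at the transition state of the fluoro member, and the bromo member shows a charge of -0.37 e on C3 at the transition state of the bromo member. Over on the breaking side of the ring and in the overall balance of the bonds, the two members are about the same in the mean share of their change in bond order that the two forming and breaking bonds have made, the charge on O6, the charge on C2 and the synchronicity, all at the transition state.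

Where does the step end? We follow both members down to the product, and the reaction energy in electronic energy between the reactant and the product, each at its lowest located minimum at ωB97M-V/def2-TZVP//B3LYP-D3(BJ)/def2-SVP in the gas phase for the fluoro member, -35.9 kcal/mol, and that for the bromo member, -35.3 kcal/mol, are about the same. Closing the board, we set a second pair of barriers beside the first: the barrier in electronic energy above the reactant at its lowest located minimum at B3LYP-D3(BJ)/def2-SVP in the gas phase for the fluoro member, 21.8 kcal/mol, is lower than that for the bromo member, 23.0 kcal/mol.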